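Put yourself where the forecaster stood. It could see the structures, the bonds that change, the level, the medium and the question asked, and every number of the calculation was hidden from it. You start from the same place. Look at the drawing: `N#CC[N:2]=[N+:6]=[N-:5].CCCC[C:4]#[CH:9]>>CCCC[c:4]1[n:2](CC#N)[n:6][n:5][cH:9]1`. As drawn, from left to right, this step is a 1,3-dipolar cycloaddition of an azide to an alkyne. Partner A is `N#CC[N:2]=[N+:6]=[N-:5]`, which bears N2, N5 and N6, and partner B is `[CH:9]#[C:4]CCCC`, which bears C4 and C9.

What can you read off by eye? In partner A, N2 carries the cyanomethyl group, N6 is the middle nitrogen and N5 is the end of the chain. In partner B, C4 carries the butyl chain and C9 carries the hydrogen at the end of the triple bond. Two bonds form, N2-C4 and N5-C9. The product is a ring of five atoms, with the butyl chain and the cyanomethyl group on neighbouring ring atoms.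

What would somebody make of this from the structures alone? The forecaster judged the azide a weak dipole and the alkyne an unactivated partner. It reasoned that the pair would react slowly. It argued that tying two molecules into one cyclic arrangement would cost a large amount of entropy, and it reasoned that this cost would add to the free-energy barrier. The forecaster thought the cyanomethyl group and the butyl chain would help only modestly. The forecaster inferred a figure for the barrier from these considerations.

And the two forming bonds? The forecaster expected the butyl chain and the cyanomethyl group to slow the N2-C4 contact, where they meet. It reasoned that N5-C9 would be the shorter forming bond at the transition state and that N2-C4 would be the longer one. The forecaster guessed a length for each.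

What would the transition state look like as a whole? The forecaster reasoned that a strongly exergonic ring closure would bear on where the transition state would sit, and it concluded that the transition state would be central.

Now open the calculation. The path runs in one stage. What stands at the top of that path? The optimised structure has a single imaginary frequency of 399i cm-1. Of the stretching of the two forming bonds in the imaginary mode, N2-C4 makes up 30%, and of the stretching of the two forming bonds in the imaginary mode, N5-C9 makes up 70%.

Measure the bond at the butyl-bearing carbon, and you find an N2-C4 distance of 2.30 Å at the transition state. The forecast of 2.28 Å for N2-C4 proved 0.02 Å too short, which counts as a hit. The bond at the other alkyne carbon gives an N5-C9 distance of 2.08 Å. The forecast of 2.15 Å for N5-C9 proved 0.07 Å too long, which counts as a hit. For scale, the finished ring has an N2-C4 distance of 1.37 Å at the product end of the path and an N5-C9 distance of 1.36 Å.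

What about the energy? The level is B3LYP-D3(BJ)/def2-TZVP//B3LYP-D3(BJ)/def2-SVP in the gas phase, the energies are given in free energy (harmonic, 1 atm) and a barrier is counted from the separated molecules, unless something else is named. Which frontier orbitals of the pair lie closer to each other? The gap from the HOMO of partner A to the LUMO of partner B at B3LYP-D3(BJ)/def2-SVP, 9.0 eV, is larger than the gap from the HOMO of partner B to the LUMO of partner A at B3LYP-D3(BJ)/def2-SVP, 5.7 eV. And what does it cost to bring each partner into its shape at the saddle point? The electronic distortion energy of partner B at B3LYP-D3(BJ)/def2-SVP in the gas phase, 7.7 kcal/mol, is smaller than that of partner A, 19.8 kcal/mol. Set against that cost is an electronic interaction energy of -15.6 kcal/mol between the two distorted partners at the transition state at B3LYP-D3(BJ)/def2-SVP in the gas phase. The climb in electronic terms shows a barrier that comes to 12.0 kcal/mol above the separated molecules, in electronic energy at B3LYP-D3(BJ)/def2-SVP in the gas phase. How high is the climb once you count free energy? The calculation arrives at a barrier that comes to 28.8 kcal/mol above the separated molecules, in free energy (harmonic, 1 atm) at B3LYP-D3(BJ)/def2-TZVP//B3LYP-D3(BJ)/def2-SVP in the gas phase. The blind forecast of 28.0 kcal/mol for the barrier in free energy (harmonic, 1 atm) above the separated molecules at B3LYP-D3(BJ)/def2-TZVP//B3LYP-D3(BJ)/def2-SVP in the gas phase proved 0.8 kcal/mol too low, which counts as a hit. At the far end of the path stands a -48.2 kcal/mol reaction energy between the separate, relaxed molecules of the two sides, in free energy (harmonic, 1 atm) at B3LYP-D3(BJ)/def2-TZVP//B3LYP-D3(BJ)/def2-SVP in the gas phase.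

One convention comes in now: by bond order is meant the Wiberg bond order in the IAO basis, at B3LYP-D3(BJ)/def2-SVP. How far have the bonds come, then? For the new bonds you have an N2-C4 bond order of 0.23 at the transition state and an N5-C9 bond order of 0.34. Among the existing bonds you have an N6-N5 bond order of 2.09 and a C4-C9 bond order of 2.52. N2-C4 stands at 18% of its change in bond order, and N5-C9 stands at 25% of its change in bond order. On average the two forming bonds stand at 22% of their change in bond order, with a synchronicity of 0.84 at the transition state. The blind forecast that the transition state would be central does not hold: the transition state is early.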